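On the page stands `[cH:9]1[c:5](ccc[c:4]1/C=C1\N2CCSC2=NC1=O)OCc1ccc(cc1)Cl.[CH3:6]>>C1C=C[C:5](OCc2ccc(Cl)cc2)[C@H:9]([CH3:6])[C:4]=1/C=C1\N2C(SCC2)=NC1=O`.

The forecaster reasoned that the ring would lose its aromatic character at the transition state, and that the unpaired electron would come to rest on the positions ortho and para to C9. The step is an attack of a small carbon radical at a ring carbon of a six-membered aromatic ring. In the drawing, C9 stands between C4, which carries the alkene link to the bicyclic part, and C5, which carries the oxygen of the ether. The drawn product has one new bond, C9-C6.

How high should the barrier be? The forecaster argued that spin at C4 could spread through the alkene into the ring with the carbonyl group. It reasoned that spin at C5 would gain some help from the oxygen lone pair. The forecaster assumed that the methyl radical would act as a weakly polar partner, and it concluded that spin delocalisation should be the main effect. That effect should bring the electronic barrier somewhat under that of plain benzene. The forecaster reasoned that two species combining into one would lose translational and rotational entropy, and it argued that this loss should dominate the free-energy barrier.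

How far apart should C9 and C6 stand at the transition state? The forecaster expected an exothermic addition with a fairly early transition state and a long forming bond. It reasoned that the stabilised radical would push that transition state slightly earlier than in other additions of the methyl radical to aromatic rings.

Now the energies. Barriers count from the separated molecules, as gas-phase free energy (low modes treated after Grimme, 298 K, 1 atm). Energies and structures were taken from OrbMol v2, a neural network potential.

This step has a barrier that comes to 17.3 kcal/mol. The blind forecast of 16.0 kcal/mol for the barrier lay 1.3 kcal/mol too low. For the step as a whole the computation returns a -9.0 kcal/mol reaction energy between the separated, relaxed molecules of both sides. The path was followed from one initial conformer.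

What do the atoms around C9 show? The ring bonds on either side of it have C5-C9 at 1.39 Å in the path's first minimum and a C4-C9 distance of 1.39 Å in the path's first minimum. The same pair shows C5-C9 at 1.41 Å at the transition state and a C4-C9 distance of 1.41 Å in the transition state. Those bonds then come to a C5-C9 distance of 1.50 Å at the path's product end and a C4-C9 distance of 1.51 Å at the path's product end, beside a C9-C6 length of 1.54 Å in the path's last minimum.

One distance remains open. The saddle point shows C9-C6 measuring 2.23 Å at the saddle. The guess of 2.29 Å for C9-C6 turned out 0.06 Å too long. The potential was fitted to ωB97M-V in def2-TZVPD. A shift fitted to DFT on related steps raised the energy of the separated reactants by four tenths of a kcal/mol.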